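Question: for the fragmentation `[H]/[N:3]=[CH:2]/[CH:7](N)[N:5](N)[NH:4]C>>C/[N:4]=[N:5]/N.N/[CH:7]=[CH:2]/[NH2:3]`, how high is the barrier at each of three levels of theory when every structure along the path is taken from one optimisation?

Answer. Start with the bonds, read off the labelled structures. N3-H4 forms. N4-H4 breaks, and N5-C7 breaks. The hydrogen H4 thus passes from the methyl-bearing nitrogen N4 to the imine nitrogen N3, and the molecule parts between N5 and C7. Around these events the drawn bond orders adjust. N5-N4 rises to a double bond, C7-C2 rises to a double bond, and N3-C2 drops to a single bond. The reactant `[H]/[N:3]=[CH:2]/[CH:7](N)[N:5](N)[NH:4]C` in this way gives two molecules, `C/[N:4]=[N:5]/N`, which holds N4 and N5, and `N/[CH:7]=[CH:2]/[NH2:3]`, which holds C7, C2, N3 and the transferred H4. At the saddle point the reacting atoms N3, C2, C7, N5, N4 and H4 form a ring of six atoms.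

The saddle point and the minima on both sides were optimised at B3LYP-D3(BJ)/def2-SVP in the gas phase. The two other levels are single points on those structures. What is open is this: how high is the barrier at the level of the optimisation, what does each of the other two levels give for it, and by how much does each differ from the first?

A convention comes before any number: energies are given in electronic energy at B3LYP-D3(BJ)/def2-SVP in the gas phase, unless something else is named, and a barrier is counted from the minimum at the reactant end of the path.

For the barriers, with the saddle point and the minima on both sides kept as optimised at B3LYP-D3(BJ)/def2-SVP, the barrier in electronic energy above the minimum at the reactant end of the path in the gas phase comes to 25.7 kcal/mol at B3LYP-D3(BJ)/def2-SVP, 36.3 kcal/mol at M06-2X/def2-TZVP and 38.2 kcal/mol at ωB97M-V/def2-TZVP.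

The reaction energies belong to the same set of structures. The level of the optimisation yields a reaction energy in electronic energy between the minima at the two ends of the path at B3LYP-D3(BJ)/def2-SVP in the gas phase that comes to -3.4 kcal/mol. The first of the single-point levels has a reaction energy in electronic energy between the minima at the two ends of the path at M06-2X/def2-TZVP//B3LYP-D3(BJ)/def2-SVP in the gas phase that comes to 0.1 kcal/mol. From the second of them comes a reaction energy in electronic energy between the minima at the two ends of the path at ωB97M-V/def2-TZVP//B3LYP-D3(BJ)/def2-SVP in the gas phase that comes to 0.4 kcal/mol.

The shifts of the barrier against the level of the optimisation remain, in the same order of levels. In electronic energy in the gas phase, the change from B3LYP-D3(BJ)/def2-SVP to M06-2X/def2-TZVP//B3LYP-D3(BJ)/def2-SVP raises the barrier, counted from the minimum at the reactant end of the path, by 10.7 kcal/mol. In electronic energy in the gas phase, the change from B3LYP-D3(BJ)/def2-SVP to ωB97M-V/def2-TZVP//B3LYP-D3(BJ)/def2-SVP raises the barrier, counted from the minimum at the reactant end of the path, by 12.6 kcal/mol.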